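`COc1ccc([N@H+:8](C)[BH3-:7])cc1.[CH2:4]=[O:1]`

At N8 of `COc1ccc([N@H+:8](C)[BH3-:7])cc1` sit a methyl group, a benzene ring bearing a methoxy group para to N8, the hydrogen H8 and the boron atom B7; N8 carries a formal positive charge. B7 carries a formal negative charge and three hydrogens, one of them H7. The partner `[CH2:4]=[O:1]` is formaldehyde, whose carbon C4 bears two hydrogens and a double bond to O1. The step as drawn is `COc1ccc([N@H+:8](C)[BH3-:7])cc1.[CH2:4]=[O:1]>>COc1ccc([N:8](C)[BH2:7])cc1.[CH3:4][OH:1]`. The step drawn here, read from left to right, is a transfer of two hydrogens from an amine borane to a carbonyl group. H7 passes from B7 to C4, and H8 passes from N8 to O1. Two bonds break, B7-H7 and H8-N8, and two form, H7-C4 and H8-O1. C4-O1 drops to a single bond. The boron product `COc1ccc([N:8](C)[BH2:7])cc1` carries no formal charge on N8 or B7: N8 has lost its hydrogen, and B7 bears two hydrogens. The other product, `[CH3:4][OH:1]`, is methanol, whose hydroxyl group is O1 with the former H8 and whose C4 bears three hydrogens. The barriers told here are electronic energies, all at B3LYP-D3(BJ)/def2-SVP; every barrier is taken from the separated molecules; a solvent model enters by single points alone, on the geometries optimised in the gas phase. From a conductor-like polarizable continuum model of acetonitrile to the SMD (solvation model based on density) continuum model of acetonitrile this step's barrier goes from 2.6 kcal/mol to 3.3 kcal/mol: a change of +0.7 kcal/mol. Taking the 292 counted steps of the class together, the median shift of the barrier is +1.4 kcal/mol; eight of ten lie between +1.1 kcal/mol and +1.6 kcal/mol; this step belongs to those counted and lies below that span. Should a further step of the class come up, the barrier in the SMD model of acetonitrile is estimated as the one in the conductor-like model of acetonitrile plus 1.4 kcal/mol; the margin that goes with the estimate is 0.3 kcal/mol, the farthest that the span runs from its median; that margin is on the change of model alone. With this step's own numbers the rule reads 2.6 kcal/mol plus 1.4 kcal/mol, or 4.0 kcal/mol; the barrier computed in the SMD model of acetonitrile is 3.3 kcal/mol, a distance of 0.7 kcal/mol, outside the margin; the barrier in the conductor-like model of acetonitrile, left as it is, lies just as far from the value computed in the SMD model of acetonitrile, 0.7 kcal/mol. On the same geometries the more reliable ωB97M-V/def2-TZVP puts this step's gas-phase barrier 7.5 kcal/mol higher than B3LYP-D3(BJ)/def2-SVP does.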